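At the reactant end of the path I have two molecules on the page, each with its bonds as drawn: `C[C:8](F)=[C:4]=O.CC(C)[CH:1]=[O:9]>>CC(C)[C@@H:1]1[C@:8](C)(F)[C:4](=O)[O:9]1`. The step drawn here, read from left to right, is a [2+2] cycloaddition of a ketene with a carbonyl compound to a beta-lactone.

Reading the left side, C8 carries a methyl group and a fluorine and is double-bonded to C4, and C4 is in turn double-bonded to its oxygen. The partner is an aldehyde: C1 carries an isopropyl group and a hydrogen and is double-bonded to O9. Neither molecule on the left has a ring.

On the right there is a four-membered ring. Going round it, C1 is bonded to C8, C8 to C4, C4 to O9, and O9 back to C1. Two of the ring atoms, C8 and C4, come from the ketene, and the other two, C1 and O9, come from the aldehyde. C8 keeps its methyl group and fluorine, C1 keeps its isopropyl group and hydrogen, and C4 keeps the oxygen outside the ring as a carbonyl group.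

So the drawing tells me which bonds have to change. C8-C1 forms, joining the two carbons. C4-O9 forms, joining the ketene carbon to the aldehyde oxygen. C8-C4 drops to a single bond, and C1-O9 drops to a single bond.

The open questions are plain ones. How high is the pass between the two ends? Where along the path does the transition state lie? And do C8-C1 and C4-O9 change together, or one after the other?

A word on the numbers: unless something else is named, an energy here is an electronic energy at B3LYP-D3(BJ)/def2-SVP in the gas phase, and a barrier is counted from the complex of the two partners. Alongside that, charges are IAO charges and bond orders are Wiberg bond orders in the IAO basis.

The thing to look at is the distance across each of the two gaps between the partners. 1% into the stretch of the path in which the bonds change, the electronic energy at B3LYP-D3(BJ)/def2-SVP in the gas phase stands at 5.7 kcal/mol above the complex of the two partners; C8-C1 is 2.94 Å long (bond order 0.01), C4-O9 is 2.20 Å long (0.11).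

Next to look at is the top of the pass. Where does it lie? The transition state comes at 36% of the stretch of the path in which the bonds change, and judged by how far the bond changes have come, the transition state is central. And how high is it? The calculation gives a barrier of 16.7 kcal/mol in electronic energy above the complex of the two partners at B3LYP-D3(BJ)/def2-SVP in the gas phase, alongside a barrier of 20.5 kcal/mol in electronic energy above the complex of the two partners at ωB97M-V/def2-TZVP//B3LYP-D3(BJ)/def2-SVP in the gas phase. Which of the two new bonds has come further at that top? At the transition state, C4-O9 is further along than C8-C1.

Do the two new bonds change together, or one after the other? C4-O9 is half changed at 30% of the stretch of the path in which the bonds change, and C8-C1 is half changed at 55% of that stretch. Along the path C8-C1 lags behind C4-O9.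

Beyond the top of the pass, the place to look is again the two gaps between the partners, now on the far side.

76% into the stretch of the path in which the bonds change, the electronic energy at B3LYP-D3(BJ)/def2-SVP in the gas phase stands at 3.9 kcal/mol above the complex of the two partners; C8-C1 is 2.02 Å long (bond order 0.71), C4-O9 is 1.39 Å long (0.94). The point at 76% of that stretch is not the path's end: its energy stands 46.3 kcal/mol above the minimum at the product end of the path. For the whole step the calculation finds a -42.4 kcal/mol reaction energy in electronic energy between the minima at the two ends of the path at B3LYP-D3(BJ)/def2-SVP in the gas phase.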